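`CC(=O)[N-:6]/[N+:7](C)=[N:2]/C.C[C:1](CC#N)=[CH2:3]`

Both reactions start from the same chain of three nitrogens, `C/[N:2]=[N+:7](\C)[N-:6]C(C)=O`. N6 carries the acetyl group and a formal negative charge, N7 carries a methyl group and a formal positive charge, and N2 carries a methyl group. The other partner is an alkene with a bare methylene end, C3, and a substituted end, C1, which bears a methyl group and one further group. That group is the one change: cyanomethyl in `[CH2:3]=[C:1](C)CC#N`, methoxy in `[CH2:3]=[C:1](C)OC`. The methoxy group joins C1 through its oxygen, the cyanomethyl group through a methylene carbon. Two bonds form, N2-C3 and N6-C1, and they close a ring of five atoms. The varied group therefore stands directly on an atom that gains a bond.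

What should this change do? The forecaster pictured the nitrogen chain as electron-rich, with a high-lying occupied orbital. The forecaster reasoned that such a partner would react best with an alkene of low empty orbital. It reasoned that the methoxy group would donate into the double bond and raise both frontier orbitals, and it judged this a mismatch. The cyanomethyl group was thought to pull through its methylene and lower the alkene orbitals. The forecaster concluded that the cyanomethyl alkene would have the lower barrier, and it judged how wide the gap would be.

The level is ωB97M-V/def2-TZVP//B3LYP-D3(BJ)/def2-SVP in the gas phase and the energies are given in electronic energy, unless something else is named; a barrier is counted from the separated molecules. The members are compared by their exo transition states, and the endo ones are left out. Endo and exo go by the alkene's methyl group here, and not by the group that is varied. Now the order of the two members. The blind forecast that the cyanomethyl member would have the lower barrier holds: the barrier in electronic energy above the separated molecules at ωB97M-V/def2-TZVP//B3LYP-D3(BJ)/def2-SVP in the gas phase for the methoxy member, 17.3 kcal/mol, is higher than that for the cyanomethyl member, 12.6 kcal/mol. In the calculation, the barrier in electronic energy above the separated molecules at ωB97M-V/def2-TZVP//B3LYP-D3(BJ)/def2-SVP in the gas phase of the cyanomethyl member lies 4.7 kcal/mol below that of the methoxy member. The blind forecast of 3.0 kcal/mol for the gap by which the cyanomethyl member would lie below the other, both barriers taken in electronic energy above the separated molecules at ωB97M-V/def2-TZVP//B3LYP-D3(BJ)/def2-SVP in the gas phase, came out 1.7 kcal/mol too small, which counts as a hit.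

What do the two transition states look like? The charges are IAO charges and the bond orders are of Wiberg's kind, in the IAO basis, at B3LYP-D3(BJ)/def2-SVP. The transition state is early in both members.

Which bonds differ? Start at the atom that carries the group. The two members are about the same in the share of its change in bond order that N6-C1 has made and the charge on N2, all at the transition state. The other new bond, N2-C3, stands at the bare methylene end. The share of its change in bond order that N2-C3 has made at the transition state of the cyanomethyl member, 39%, is smaller than that at the transition state of the methoxy member, 48%.

Where does the step end? It ends at the five-membered ring, `CC(=O)N1N(C)N(C)C[C@]1(C)CC#N` in one member and `CO[C@@]1(C)CN(C)N(C)N1C(C)=O` in the other. The reaction energy in electronic energy between the separate, relaxed molecules of the two sides at ωB97M-V/def2-TZVP//B3LYP-D3(BJ)/def2-SVP in the gas phase for the methoxy member, -45.1 kcal/mol, is higher than that for the cyanomethyl member, -46.6 kcal/mol. One further pair of barriers belongs to the geometries themselves. The barrier in electronic energy above the separated molecules at B3LYP-D3(BJ)/def2-SVP in the gas phase for the methoxy member, 8.7 kcal/mol, is higher than that for the cyanomethyl member, 4.2 kcal/mol.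

Now the charges at the atoms that gain bonds. At C1, the atom that carries the group, the charge on C1 at the transition state of the methoxy member, 0.27 e, is more positive than that at the transition state of the cyanomethyl member, 0.09 e. At the methylene end, the charge on C3 at the transition state of the cyanomethyl member, -0.29 e, is more positive than that at the transition state of the methoxy member, -0.32 e. At N6, the charge on N6 at the transition state of the cyanomethyl member, -0.24 e, is more positive than that at the transition state of the methoxy member, -0.31 e.

Does the charge on N6 go along with the barrier in this pair?

In this pair the lower barrier in electronic energy above the separated molecules at ωB97M-V/def2-TZVP//B3LYP-D3(BJ)/def2-SVP in the gas phase goes with the less negative charge on N6 at the transition state.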